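`C[C@@:7]1(c2ccncc2)[CH2:3][CH:4]=[N:5]1>>C/[C:7](c1ccncc1)=[N:5]\[CH:4]=[CH2:3]`

`CC(C)(C)O[C@@:7]1(C)[CH2:3][CH:4]=[N:5]1>>CC(C)(C)O/[C:7](C)=[N:5]/[CH:4]=[CH2:3]`

One class holds both reactions shown: taken from left to right as drawn, either one is a four-electron ring opening of a 1-azetine.

Take the 4-pyridyl group off C7, put a tert-butoxy group in its place, and the 4-pyridyl member has become the tert-butoxy member: that swap is the single change between the two. On the left-hand side of each reaction stands a four-membered ring of three carbons and one nitrogen. On the right-hand side that ring is open, and the atoms run as a chain from C3 through C4 and N5 to C7, with C3 at the free end. The bond that is gone outright is C3-C7. C4-N5, the double bond of the ring, drops to a single bond. C3-C4 rises to a double bond, and so does N5-C7. No pair of atoms is joined on the right that was not already joined on the left. The swapped group stands directly on C7, an atom whose bonds change, and it stands there on both sides. In the 4-pyridyl member a ring carbon of the group is bonded to C7; in the tert-butoxy member the group's oxygen is. On the left C7 is a ring atom, and on the right it is the carbon of the N5-C7 double bond.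

Only the level changes; the reaction energies stay electronic and in the gas phase; the same structures, those optimised at B3LYP-D3(BJ)/def2-SVP, are used at both levels; both reaction energies are defined alike: the difference between the reactant and the product, each at its lowest located minimum, with the left-hand side subtracted; lower means more negative or less positive, and a lower member is named only where the two differ by more than 1.0 kcal/mol.

The reaction energies at B3LYP/def2-SVP are -13.1 kcal/mol (the 4-pyridyl member) and -23.8 kcal/mol (the tert-butoxy member): the tert-butoxy member is lower in reaction energy by 10.7 kcal/mol.

The 4-pyridyl member has a reaction energy of -11.7 kcal/mol at B3LYP-D3(BJ)/def2-SVP, the tert-butoxy member one of -22.3 kcal/mol, so that the tert-butoxy member lies 10.6 kcal/mol lower.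

Subtracting the 4-pyridyl member's reaction energy from the tert-butoxy member's gives the energy of a formal exchange: the tert-butoxy member's reaction forwards, the 4-pyridyl member's backwards.

The shifts from B3LYP/def2-SVP to B3LYP-D3(BJ)/def2-SVP are +1.4 kcal/mol (the 4-pyridyl member) and +1.5 kcal/mol (the tert-butoxy member); with its sign, the difference is -10.7 kcal/mol before and -10.6 kcal/mol after the change, 0.1 kcal/mol apart.

From 336 reactions of this class 399 pairs were formed and counted: the median sizes are 1.0 kcal/mol for the shift of a reaction energy and 0.3 kcal/mol for the change of a difference; in eight pairs out of ten the change stays at 0.7 kcal/mol or less; a lower member can be named at B3LYP/def2-SVP in 312 pairs: at B3LYP-D3(BJ)/def2-SVP the same member is lower in 297, the other in 1, and the call is too close in 14; that count includes this pair.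

If the pair is a new one of this class, no correction is applied: the difference at B3LYP/def2-SVP is taken over at B3LYP-D3(BJ)/def2-SVP, and eight times out of ten that misses by 0.7 kcal/mol or less; in 297 of the 312 ranked pairs the lower member stays the same; single reaction energies are shifted at least twice as much, 1.0 kcal/mol against 0.3 kcal/mol in the median; the accuracy of either level is not what these counts test.

This pair: a change of 0.1 kcal/mol in the difference, within the 0.7 kcal/mol that covers eight pairs in ten; at B3LYP/def2-SVP as at B3LYP-D3(BJ)/def2-SVP, the lower reaction energy belongs to the tert-butoxy member.

How often such an estimate holds was counted on some computed cases of the class; for further cases it may hold less often.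

On the same geometries the more reliable ωB97M-V/def2-TZVP gives reaction energies of -4.7 kcal/mol for the 4-pyridyl member and -17.0 kcal/mol for the tert-butoxy member.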